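The forecaster had the drawn structures in front of it, the bonds that change, the method and the medium, and the list of what it was asked to estimate; no number from the calculation reached it. The drawing is `Fc1cccc([C:8]#[N+:6][O-:3])c1.COC(=O)[C:5]#[C:1]C(F)(F)F>>COC(=O)[c:5]1[o:3][n:6][c:8](-c2cccc(F)c2)[c:1]1C(F)(F)F`. The step drawn here, read from left to right, is a 1,3-dipolar cycloaddition of a nitrile oxide to an alkyne. Partner A is `[O-:3][N+:6]#[C:8]c1cccc(F)c1`, which bears O3, N6 and C8, and partner B is `COC(=O)[C:5]#[C:1]C(F)(F)F`, which bears C1 and C5.

Read the drawing atom by atom. In partner A, C8 carries the benzene ring with its fluorine and is triply bonded to N6, and N6 carries O3. N6 has the formal plus charge and O3 the formal minus charge. In partner B, C1 and C5 share a triple bond; C5 carries the ester group and C1 the trifluoromethyl group. Two bonds form, C8-C1 and O3-C5. In the product O3, N6, C8, C1 and C5 stand in a five-membered ring, with the ester group on C5 and the trifluoromethyl group on C1.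

The forecaster mistakenly pictured C8 as the nucleophilic end of the dipole and O3 as the less nucleophilic end; in a nitrile oxide the nucleophilic end is the oxygen. It reasoned that the ester and trifluoromethyl groups would leave the alkyne heavily electron-poor, with C1 the carbon most depleted by the ester. It expected C8-C1 to be the tighter contact at the transition state, with O3-C5 at a clearly greater distance. The forecaster judged that closing the new ring would release a great deal of energy, so the transition state should sit on the reactant side of the path, an early one with both forming bonds still long. It reasoned that so activated an alkyne should ease the electronic part of the climb, while the entropy lost in bringing two molecules together should weigh on the free energy.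

Now for the calculation, beginning with the energies. On that side, barriers are counted from the separated molecules; unless something else is named they are given in free energy (low modes after Grimme, 1 M), in the gas phase, at M06-2X/def2-TZVP//B3LYP-D3(BJ)/def2-SVP. The path has a single stage. Taking the two ends of the path, the whole step carries a -64.7 kcal/mol reaction energy in free energy (low modes after Grimme, 1 M) between the separate, relaxed molecules of the two sides at M06-2X/def2-TZVP//B3LYP-D3(BJ)/def2-SVP in the gas phase.

The top of the climb can be taken apart into what each partner pays to change shape and what the pair gets back from their contact. The electronic distortion energy of partner B at B3LYP-D3(BJ)/def2-SVP in the gas phase, 8.1 kcal/mol, is smaller than that of partner A, 15.8 kcal/mol. The 15.8 kcal/mol of electronic energy to distort partner A, the 8.1 kcal/mol of electronic energy to distort partner B and the electronic interaction energy of -18.4 kcal/mol between them add up to the barrier of 5.5 kcal/mol in electronic energy above the separated molecules at B3LYP-D3(BJ)/def2-SVP in the gas phase.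

The figure a synthetic chemist plans around is the barrier in free energy. Keeping the structures of the saddle point and of the minima on both sides as B3LYP-D3(BJ)/def2-SVP gave them, the barrier in free energy (low modes after Grimme, 1 M) above the separated molecules in the gas phase is 18.5 kcal/mol at B3LYP-D3(BJ)/def2-SVP, 24.9 kcal/mol at B3LYP/6-31G(d), 22.1 kcal/mol at ωB97X-D/def2-SVP, 25.8 kcal/mol at ωB97X-D/def2-TZVP and 26.2 kcal/mol at M06-2X/def2-TZVP. The blind forecast of 22.0 kcal/mol for the barrier in free energy (low modes after Grimme, 1 M) above the separated molecules at M06-2X/def2-TZVP//B3LYP-D3(BJ)/def2-SVP in the gas phase came out 4.2 kcal/mol too low.

Next comes the geometry, and the finished ring provides the yardstick, with a C8-C1 distance of 1.44 Å at the product end of the path and an O3-C5 distance of 1.34 Å. At the saddle point the optimised structure has a C8-C1 distance of 2.22 Å at the transition state. For the carbon-carbon contact, the forecast of 2.20 Å for C8-C1 came out 0.02 Å too short, which counts as a hit. The other contact comes out at an O3-C5 distance of 2.28 Å. The forecast of 2.50 Å for O3-C5 came out 0.22 Å too long.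

Distances tell only part of the story, and the bonding comes next. On the bonds themselves, by bond order is meant the Wiberg bond order in the IAO basis, by charge the IAO charge, at B3LYP-D3(BJ)/def2-SVP. The saddle point carries a bond order of 0.26 for C8-C1 at the transition state and a bond order of 0.20 for O3-C5. Of the bonds the partners brought along, the same structure has a bond order of 1.44 for N6-O3, a bond order of 2.10 for C8-N6 and a bond order of 2.48 for C1-C5.

Turning to the traffic of electrons between the two molecules, the gap from the HOMO of partner A to the LUMO of partner B at B3LYP-D3(BJ)/def2-SVP, 4.6 eV, is smaller than the gap from the HOMO of partner B to the LUMO of partner A at B3LYP-D3(BJ)/def2-SVP, 6.6 eV. Partner A has given up 0.10 e of charge at the transition state, and partner B has taken up 0.10 e of charge at the transition state.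

That leaves the question of how far along the path the saddle point stands. C8-C1 has made 22% of its change in bond order at the transition state, and O3-C5 has made 17% of its change in bond order. On average the two forming bonds stand at 20% of their change in bond order. As to the position of the saddle point on the path, the blind forecast that the transition state would be early holds: this is an early transition state.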